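Look at the reactant with me before any energy comes up: `C=[C:1](/[N:3]=[N:8]/O)[CH2:4]N`. What sits on C1? Three things. It carries a terminal methylene group through a double bond, it holds the nitrogen N3 of a diazene unit, and it holds the carbon C4. N3 is doubly bonded to N8, and N8 bears a hydroxyl group. C4 is a methylene carbon with a primary amino group on its other side. So you see that C4 and N3 are both neighbours of C1 and have no bond to each other.

Now read the product, `[H]/[O+]=[N:8]/[N:3]([C-:1]=C)[CH2:4]N`. Where has C4 gone? It now hangs on N3, still with its amino group. C4-N3 forms and C4-C1 breaks, so the aminomethyl group has moved from carbon to the adjacent nitrogen. As drawn, C1 is left with the methylene double bond, the link to N3 and a formal negative charge. The oxygen, drawn with a double bond to N8, carries a formal positive charge, and N8-N3 drops to a single bond. The whole change reads `C=[C:1](/[N:3]=[N:8]/O)[CH2:4]N>>[H]/[O+]=[N:8]/[N:3]([C-:1]=C)[CH2:4]N`.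

The saddle point and the minima on both sides of it were optimised at B3LYP-D3(BJ)/def2-SVP; each other level enters as a single point on those structures. That leaves you with questions. How high is the barrier for this shift? What number does each level attach to it? And what does the dispersion term do to it?

You need a convention before any value, and here it is: what follows is electronic energy at B3LYP-D3(BJ)/def2-SVP in the gas phase wherever nothing else is named, with each barrier counted from the minimum at the reactant end of the path.

Start with the geometry's own level, where the climb comes out as a 75.3 kcal/mol barrier in electronic energy above the minimum at the reactant end of the path at B3LYP-D3(BJ)/def2-SVP in the gas phase. Take the dispersion term away and the calculation gives a 75.2 kcal/mol barrier in electronic energy above the minimum at the reactant end of the path at B3LYP/def2-SVP//B3LYP-D3(BJ)/def2-SVP in the gas phase. The next level in line yields an 83.4 kcal/mol barrier in electronic energy above the minimum at the reactant end of the path at M06-2X/def2-TZVP//B3LYP-D3(BJ)/def2-SVP in the gas phase. For the fourth level you get an 84.8 kcal/mol barrier in electronic energy above the minimum at the reactant end of the path at ωB97M-V/def2-TZVP//B3LYP-D3(BJ)/def2-SVP in the gas phase.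

What about the two ends of the path? The product minimum lies at a 50.1 kcal/mol reaction energy in electronic energy between the minima at the two ends of the path at B3LYP-D3(BJ)/def2-SVP in the gas phase. The same quantity is a 50.0 kcal/mol reaction energy in electronic energy between the minima at the two ends of the path at B3LYP/def2-SVP//B3LYP-D3(BJ)/def2-SVP in the gas phase. Then come a 55.3 kcal/mol reaction energy in electronic energy between the minima at the two ends of the path at M06-2X/def2-TZVP//B3LYP-D3(BJ)/def2-SVP in the gas phase and a 56.7 kcal/mol reaction energy in electronic energy between the minima at the two ends of the path at ωB97M-V/def2-TZVP//B3LYP-D3(BJ)/def2-SVP in the gas phase.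

Now the shifts, in the same order. On the dispersion term: at B3LYP-D3(BJ)/def2-SVP, in electronic energy, the D3(BJ) dispersion term moves the barrier, counted from the minimum at the reactant end of the path, by 0.1 kcal/mol, which counts as about the same. Set against B3LYP-D3(BJ)/def2-SVP, M06-2X/def2-TZVP//B3LYP-D3(BJ)/def2-SVP raises the barrier, counted from the minimum at the reactant end of the path, by 8.1 kcal/mol, both in electronic energy in the gas phase. Set against B3LYP-D3(BJ)/def2-SVP, ωB97M-V/def2-TZVP//B3LYP-D3(BJ)/def2-SVP raises the barrier, counted from the minimum at the reactant end of the path, by 9.5 kcal/mol, both in electronic energy in the gas phase.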